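`Br[c:5]1o[cH:7][cH:8][cH:6]1.N#C/[CH:1]=[CH:4]\C#N>>N#C[C@H:1]1[C@@:5]2(Br)O[C@H:7]([CH:8]=[CH:6]2)[C@H:4]1C#N`

`CC[c:5]1o[cH:7][cH:8][cH:6]1.N#C/[CH:1]=[CH:4]\C#N>>CC[C@:5]12O[C@H:7]([CH:8]=[CH:6]1)[C@@H:4](C#N)[C@H:1]2C#N`

Taken from left to right as drawn, the one reaction is a Diels-Alder reaction and so is the other.

Both reactions share one left-hand partner, the alkene in which C1 and C4 are joined by a double bond and each carry a cyano group, the two groups cis to each other. The other left-hand molecule in both is a furan ring: its oxygen is bonded to C5 and C7, C5 is double-bonded to C6, C7 is double-bonded to C8, and a single bond joins C6 and C8. The right-hand side of each reaction is one molecule, built on a six-membered carbon ring of C1, C5, C6, C8, C7 and C4, with the oxygen bridging C5 and C7. Two bonds form that the left-hand side does not have: C5-C1 and C7-C4. C1-C4, C5-C6 and C8-C7 each drop to a single bond, and C6-C8 rises to a double bond. The one group that is changed stands on C5: a bromine atom in the bromo member, an ethyl group in the ethyl member. On both sides of each reaction this group sits directly on C5, an atom whose bonds change; on the right-hand side, that atom also carries the new bond to C1 and the oxygen bridge.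

Lower means more negative or less positive, and a lower member is named only where the two differ by more than 1.0 kcal/mol; for both members the reaction energy is taken between the separate, relaxed molecules of the two sides, right-hand side less left-hand side; gas phase and electronic energy are common to the four reaction energies; structures are not part of the comparison: reactants and products are those optimised at B3LYP-D3(BJ)/def2-SVP for both levels.

At M06-2X/def2-TZVP the reaction energy of the bromo member is -8.7 kcal/mol and that of the ethyl member -10.7 kcal/mol; the ethyl member's reaction energy is the lower of the two, by 2.0 kcal/mol.

Taken at ωB97M-V/def2-TZVP, the reaction energy is -13.1 kcal/mol in the bromo member's case and -14.7 kcal/mol in the ethyl member's: a difference of 1.6 kcal/mol, and the ethyl member lies lower.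

Run the ethyl member's reaction forwards and the bromo member's backwards, on paper: the energy of that exchange is the ethyl member's reaction energy less the bromo member's.

Putting ωB97M-V/def2-TZVP in place of M06-2X/def2-TZVP shifts the bromo member's reaction energy by -4.4 kcal/mol and the ethyl member's by -4.0 kcal/mol; with its sign, the difference is -2.0 kcal/mol before and -1.6 kcal/mol after the change, 0.4 kcal/mol apart.

For 3,579 pairs from 3,823 reactions of the class, one reaction energy shifts by 2.6 kcal/mol and a pair's difference by 0.2 kcal/mol (median sizes); in eight pairs out of ten the difference changes by 0.4 kcal/mol at most; for the 2,149 pairs that can be ranked at M06-2X/def2-TZVP, the ranking at ωB97M-V/def2-TZVP is the same in 2,058, reversed in none and too close to call in 91; this pair is part of that count.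

Given a further pair from this class, the difference at ωB97M-V/def2-TZVP can be put equal to the one at M06-2X/def2-TZVP, a rule that is off by 0.4 kcal/mol or less eight times out of ten; in 2,058 of the 2,149 ranked pairs the lower member stays the same; single reaction energies are shifted at least twice as much, 2.6 kcal/mol against 0.2 kcal/mol in the median; what is measured is the change of level, not the error of either level.

The rule, applied to this pair, misses by 0.4 kcal/mol, within the 0.4 kcal/mol allowed; the ethyl member stays the lower member, at M06-2X/def2-TZVP and at ωB97M-V/def2-TZVP.

How often such an estimate holds was counted on some computed cases of the class; for further cases it may hold less often.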